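`C=C[C:1]#[N+:8][O-:2].C[C:3]1=[CH:4]CCCC1=O>>C=C[C:1]1=[N:8][O:2][C@H:4]2CCCC(=O)[C@@:3]12C`

`FC(F)(F)[C:1]#[N+:8][O-:2].C[C:3]1=[CH:4]CCCC1=O>>C[C@:3]12C(=O)CCC[C@H:4]1[O:2][N:8]=[C:1]2C(F)(F)F`

The pair shown is made of two reactions of a single class: each time, from left to right as drawn, a 1,3-dipolar cycloaddition of a nitrile oxide to an alkene.

What stays the same in both reactions is one partner on the left: a six-membered ring with a ketone and a carbon-carbon double bond. In it, C3 carries the methyl group and is bonded to the ketone carbon, and C4, which carries one hydrogen, is the other end of the C3-C4 double bond. The other partner, in each case, is a nitrile oxide: C1 triple-bonded to N8, and N8 single-bonded to O2, with a formal plus charge on N8 and a formal minus charge on O2. The right-hand side of each reaction is one molecule with no formal charges. It has two bonds that the left-hand side lacks: C1-C3 and O2-C4. C3-C4 drops to a single bond, and C1-N8 is drawn double on the right. No bond is gone altogether. C1, N8, O2, C4 and C3 make a five-membered ring, fused to the six-membered ring along C3-C4. C3 now carries four carbons: its methyl group, the ketone carbon, C1 and C4. The one group changed is the group on C1: a vinyl group in the vinyl member, a trifluoromethyl group in the trifluoromethyl member. On the left this group is bonded directly to C1, the nitrile oxide carbon. On the right the group is bonded to that same atom, now a ring carbon, one of the atoms whose bonds change, and C1 is bonded to C3.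

The reaction energies compared are electronic ones, for the gas phase; a difference of 1.0 kcal/mol or less is too close to call; above that, the lower reaction energy is the more negative or less positive one; right-hand side less left-hand side, taken between the separate, relaxed molecules of the two sides: that is either member's reaction energy; the four numbers rest on the structures optimised at B3LYP-D3(BJ)/def2-SVP.

At B3LYP-D3(BJ)/def2-SVP, -38.9 kcal/mol is computed as the reaction energy of the vinyl member, -44.3 kcal/mol as that of the trifluoromethyl member, so that the trifluoromethyl member lies 5.4 kcal/mol lower.

The reaction energies at B3LYP-D3(BJ)/def2-TZVP are -33.8 kcal/mol (the vinyl member) and -37.9 kcal/mol (the trifluoromethyl member), so that the trifluoromethyl member lies 4.1 kcal/mol lower.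

Subtracting the vinyl member's reaction energy from the trifluoromethyl member's gives the energy of a formal exchange: the trifluoromethyl member's reaction forwards, the vinyl member's backwards.

As the level changes, the vinyl member's reaction energy shifts by +5.1 kcal/mol, the trifluoromethyl member's by +6.4 kcal/mol; the difference reads -5.4 kcal/mol at B3LYP-D3(BJ)/def2-SVP and -4.1 kcal/mol at B3LYP-D3(BJ)/def2-TZVP and so changes by 1.3 kcal/mol.

In this class, where 935 pairs of 1,017 reactions are counted, signs aside, the median is 4.4 kcal/mol for a reaction energy's shift and 0.5 kcal/mol for a difference's change, and 0.9 kcal/mol bounds the change in eight pairs out of ten; of 676 pairs with a lower member at B3LYP-D3(BJ)/def2-SVP, that member is still the lower at B3LYP-D3(BJ)/def2-TZVP in 591, the other one in none, and the call is too close in 85; the pairs counted for the class include this pair.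

If a further pair from the class is to be judged, no correction is applied: the difference at B3LYP-D3(BJ)/def2-SVP is taken over at B3LYP-D3(BJ)/def2-TZVP, and eight times out of ten that misses by 0.9 kcal/mol or less; the ranking is kept in 591 of 676 ranked pairs; for a single reaction energy the median shift is 4.4 kcal/mol: at least twice a difference's 0.5 kcal/mol; what is measured is the change of level, not the error of either level.

Carried over unchanged, this pair's difference would be off by 1.3 kcal/mol, outside the 0.9 kcal/mol allowed; the trifluoromethyl member stays the lower member, at B3LYP-D3(BJ)/def2-SVP and at B3LYP-D3(BJ)/def2-TZVP.

How often such an estimate holds was counted on some computed cases of the class; for further cases it may hold less often.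

On the same geometries the more reliable ωB97M-V/def2-TZVP gives reaction energies of -46.3 kcal/mol for the vinyl member and -51.2 kcal/mol for the trifluoromethyl member.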